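Question: for the reaction `N/[N:8]=[NH+:1]\[CH2-:7].O[CH3:3]>>N[NH:8][NH:1][CH2:7][CH2:3]O`, follow the changing bonds along the computed path and say where the transition state lies, how the bond changes stand there, and how high the barrier is.

The bonds change within a ring of five atoms: C7, N1, N8, H3 and C3. The ring is read off the two partners. The nitrogen partner `N/[N:8]=[NH+:1]\[CH2-:7]` supplies the chain C7, N1, N8, in which C7 carries a formal negative charge and N1 a formal positive one, while N8 also bears an amino group outside the ring. The alcohol `O[CH3:3]` supplies C3 and H3; C3 carries the hydroxyl group, which stays where it is. In the product `N[NH:8][NH:1][CH2:7][CH2:3]O` the chain is closed off at both ends. C3-C7 forms, N8-H3 forms, and C3-H3 breaks. N8-N1, drawn double in the reactant, drops to a single bond. The formal charges on C7 and N1 are gone in the product.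

Three things are open. Where on the path is the top? How do the two new bonds stand relative to each other at that top? And what does the climb cost?

Two conventions come before any number: bond orders are Wiberg bond orders in the IAO basis, and energies are given in electronic energy at B3LYP-D3(BJ)/def2-SVP in the gas phase, unless something else is named, and a barrier is counted from the complex of the two partners.

Start at the reactant end and look at the hydrogen: is H3 still held by C3, and what separates the two carbon atoms? The calculation finds that at 3% of the stretch of the path in which the bonds change the electronic energy at B3LYP-D3(BJ)/def2-SVP in the gas phase is 29.7 kcal/mol above the complex of the two partners, with C3-C7 at 2.70 Å (bond order 0.04), N8-H3 at 1.78 Å (0.07), C3-H3 at 1.11 Å (0.89).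

Now to the top itself. On its location, the transition state lies at 31% of the stretch of the path in which the bonds change. As a verdict on its character, judged by how far the bond changes have come, the transition state is central. For the atoms at this place, at 31% of the stretch of the path in which the bonds change the electronic energy at B3LYP-D3(BJ)/def2-SVP in the gas phase is 53.5 kcal/mol above the complex of the two partners, with C3-C7 at 2.55 Å (bond order 0.35), N8-H3 at 1.24 Å (0.51), C3-H3 at 1.46 Å (0.43).

Which of the two new bonds has come further there? In the optimised saddle point, at the transition state, N8-H3 is further along than C3-C7. Each changing bond also has its own mark on the path. For the carbon-carbon bond, C3-C7 reaches half of its change at 38% of the stretch of the path in which the bonds change. For the hydrogen, N8-H3 reaches half of its change at 29% of that stretch, and C3-H3 reaches half of its change at 29% of that stretch. Does an intermediate interrupt any of this? By the computed profile, the path has a single stage.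

Then the cost. The path's own top corresponds to a barrier in electronic energy above the complex of the two partners at B3LYP-D3(BJ)/def2-SVP in the gas phase that comes to 53.5 kcal/mol. A single-point energy on the same geometries yields a barrier in electronic energy above the complex of the two partners at ωB97M-V/def2-TZVP//B3LYP-D3(BJ)/def2-SVP in the gas phase that comes to 54.3 kcal/mol.

What remains is the product side of the path. The thing to look at there is the distance between C3 and C7, and where H3 now sits: at 78% of the stretch of the path in which the bonds change the electronic energy at B3LYP-D3(BJ)/def2-SVP in the gas phase is 28.0 kcal/mol above the complex of the two partners, with C3-C7 at 2.17 Å (bond order 0.77), N8-H3 at 1.01 Å (0.87), C3-H3 at 2.00 Å (0.04).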